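I start with the drawing, atom by atom. The reaction is `C[C@@H:4]1[N:5]=[N:6][CH2:9][CH:8]=[C:1]1Oc1ccccc1>>C/[CH:4]=[C:1](\Oc1ccccc1)[CH:8]=[CH2:9].[N:5]#[N:6]`. The reactant is `C[C@@H:4]1[N:5]=[N:6][CH2:9][CH:8]=[C:1]1Oc1ccccc1`, and its ring has six atoms. Going round, the ring runs C4, N5, N6, C9, C8, C1 and back to C4. C4 carries a methyl group and one hydrogen, and it is a stereocentre next to N5. C1 carries the phenoxy group, bonded through oxygen, and it stands between C4 and C8. C8 has one hydrogen. C9 is a methylene, bonded to C8 and N6. The ring holds two double bonds, one between N5 and N6, the other between C1 and C8.

Now the other side. There, `[CH2:9]=[CH:8]/[C:1](=[CH:4]/C)Oc1ccccc1` is an open chain and `N#N` is dinitrogen. The phenoxy group stays on C1. The methyl group stays on C4. C9 ends as a terminal methylene.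

As drawn, from left to right, this step is a retro-Diels-Alder loss of dinitrogen from a 3,6-dihydropyridazine to a diene.

I write down what must change. Two bonds break: C4-N5 and C9-N6. N6-N5 rises to a triple bond. C4-C1 rises to a double bond. C8-C9 rises to a double bond. C1-C8 drops to a single bond. I commit to that list and move on.

Next I turn to the calculation. Unless something else is named, an energy here is an electronic energy at B3LYP-D3(BJ)/def2-SVP in the gas phase, and a barrier is counted from the minimum at the reactant end of the path. Bond orders are Wiberg bond orders in the IAO basis.

Where do C4-N5 and C9-N6 stand on the path? At 25% of the stretch of the path in which the bonds change the electronic energy at B3LYP-D3(BJ)/def2-SVP in the gas phase is 7.9 kcal/mol above the minimum at the reactant end of the path, with C4-N5 at 1.85 Å (bond order 0.58), C9-N6 at 1.76 Å (0.65).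

Where does the transition state lie? The transition state comes at 26% of the stretch of the path in which the bonds change. Judged by how far the bond changes have come, the transition state is early.

I note the place and move on. How high is the climb? The calculation gives a 7.9 kcal/mol barrier in electronic energy above the minimum at the reactant end of the path at B3LYP-D3(BJ)/def2-SVP in the gas phase. Beside it stands an 11.4 kcal/mol barrier in electronic energy above the minimum at the reactant end of the path at ωB97M-V/def2-TZVP//B3LYP-D3(BJ)/def2-SVP in the gas phase.

Do the bonds change together or one after the other? Along the path the bonds change in one stage. C4-N5 reaches half of its change at 33% of the stretch of the path in which the bonds change, and C9-N6 reaches half of its change at 36% of that stretch.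

I return to C4-N5 and C9-N6 once more, the two bonds that hold N5 and N6 in the ring. At 97% of the stretch of the path in which the bonds change the electronic energy at B3LYP-D3(BJ)/def2-SVP in the gas phase is 23.2 kcal/mol below the minimum at the reactant end of the path, with C4-N5 at 2.49 Å (bond order 0.06), C9-N6 at 2.55 Å (0.05).

The point at 97% of that stretch is not the path's end: its energy stands 10.7 kcal/mol above the minimum at the product end of the path. The step has a -33.9 kcal/mol reaction energy in electronic energy between the minima at the two ends of the path at B3LYP-D3(BJ)/def2-SVP in the gas phase.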